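`C[C:9]#[N+:4][N-:8][C:3](OC(F)(F)F)=[CH2:5]`

The bonds to be made and broken run among C9, N4, N8, C3 and C5, labelled here: `C[C:9]#[N+:4][N-:8][C:3](OC(F)(F)F)=[CH2:5]>>C[C:9]1=[N:4][N:8]=[C:3](OC(F)(F)F)[CH2:5]1`. The step drawn here, read from left to right, is a 1,5-electrocyclisation of an N-vinyl nitrile imine.

On the left stands one open chain, `[CH2:5]=[C:3]([N-:8][N+:4]#[C:9]C)OC(F)(F)F`, and the whole change happens inside it, with no second molecule involved. Start at one end of the chain. C9 carries a methyl group and has a triple bond to N4. N4 bears a formal plus charge and is joined to N8, which bears a formal minus charge. N8 is joined to C3, the inner carbon of the vinyl part. C3 carries a trifluoromethoxy group through its oxygen and has a double bond to C5, and C5 is a bare methylene end with two hydrogens. Read along the chain, the five reacting atoms are C9, N4, N8, C3 and C5, and the two ends of that run are C9 and C5.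

One bond is new: C9-C5 forms, between the carbon with the methyl group and the methylene end, and that closes the chain on itself. No bond is lost outright. C9-N4 drops to a double bond. C3-C5 drops to a single bond. N8-C3 rises to a double bond. The methyl group stays on C9 and the trifluoromethoxy group stays on C3.

The product, `C[C:9]1=[N:4][N:8]=[C:3](OC(F)(F)F)[CH2:5]1`, is a neutral five-membered ring with its two nitrogens side by side and the formal charges gone. C5 is now a ring methylene between C3 and C9, and each of those two carbons has a double bond to its neighbouring nitrogen.

The geometries come from B3LYP-D3(BJ)/def2-SVP; the barriers, electronic energies in the gas phase, count from the reactant at its lowest located minimum. 18.8 kcal/mol at M06-2X/def2-TZVP, 15.0 kcal/mol at ωB97M-V/def2-TZVP: this step's barrier moves by -3.8 kcal/mol between the two. Among the 99 steps of its class computed alike the median move is -4.1 kcal/mol; between -5.1 kcal/mol and -3.7 kcal/mol lie eight of ten: this step lies inside that span. A next step of this class computed alike: its barrier at M06-2X/def2-TZVP plus the class's median, give or take 1.0 kcal/mol, is what to expect at ωB97M-V/def2-TZVP: it held in eight of ten or more of these steps. On this step itself 18.8 kcal/mol with the median added gives 14.7 kcal/mol, 0.3 kcal/mol from the 15.0 kcal/mol at ωB97M-V/def2-TZVP: within that allowance; without the median added the miss is 3.8 kcal/mol; this step is itself among the 99 steps counted.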